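Start with the bonds in `BrC=[C:5]=[O:7].O=[C:9]=[CH:4]C(F)(F)F>>O=[C:9]1[O:7]/[C:5](=C\Br)[C@@H:4]1C(F)(F)F`: C4-C5 forms and C9-O7 forms, C4-C9 drops to a single bond and C5-O7 drops to a single bond. The two reactants are `[O:7]=[C:5]=CBr`, a ketene with a bromine on its terminal carbon, and `O=[C:9]=[CH:4]C(F)(F)F`, a ketene with a trifluoromethyl group on its terminal carbon. Both share one skeleton: a central carbon doubly bonded to oxygen on one side and to a terminal carbon on the other. In the bromine partner the central carbon is C5 and its oxygen is O7. In the trifluoromethyl partner the central carbon is C9, and the terminal carbon, which also carries one hydrogen, is C4. Reading the labels across the two partners gives the connection: the terminal carbon C4 of one partner attaches to the central carbon C5 of the other, and O7, the oxygen on C5, attaches to the central carbon C9. C4 and C9 were neighbours in their partner, and C5 and O7 were neighbours in theirs, so the two new links join these pairs into a closed loop. Each atom of that loop keeps its old neighbour through a single bond. The product is `O=[C:9]1[O:7]/[C:5](=C\Br)[C@@H:4]1C(F)(F)F`, which holds a four-membered ring of three carbons and one oxygen. The outer oxygen on C9 stays doubly bonded to it, now as the carbonyl group of a ring ester. The bromine-bearing carbon stays doubly bonded to C5, and this double bond now stands outside the ring. C5 and C9 each go from two neighbours to three, O7 goes from one neighbour to two, and C4 goes from three neighbours to four, as the stereocentre drawn in the product.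

No structure was relaxed in a solvent: each number there rests on single points at the gas-phase geometries and is set against the gas phase; energies are electronic, at B3LYP-D3(BJ)/def2-SVP, the barrier counted from the complex of the two partners; 0.5 kcal/mol or less counts as about the same. The calculation gives a barrier of 25.4 kcal/mol in the gas phase. The conductor-like model lowers the barrier by 6.2 kcal/mol in acetonitrile and lowers it by 3.2 kcal/mol in toluene. SMD lowers the barrier by 6.0 kcal/mol in acetonitrile and lowers it by 2.4 kcal/mol in toluene. For toluene SMD leaves the barrier 0.8 kcal/mol above the conductor-like model's, the larger of the two gaps between the models. By charge is meant the IAO charge. As drawn, the labelled atoms are C4, the terminal carbon bearing the trifluoromethyl group, C5 and C9, the central ketene carbons, and O7, the oxygen on C5; at these atoms C4-C5 forms, C9-O7 forms, C4-C9 drops to a single bond and C5-O7 drops to a single bond. At the transition state the labelled atoms bear about as much charge, signs aside, as at the reactant end of the path. Of every 100 steps computed alike whose labelled atoms bear about as much charge, signs aside, at the transition state, acetonitrile in the conductor-like model lowers the barrier in 48, leaves it about the same in 35 and raises it in 17: this step is one of the 48 with the lower barrier; in SMD acetonitrile lowers this step's barrier.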